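The bonds to be made and broken are read off `C1COC([C:4](C2OCCO2)=[O+:3][O-:2])O1>>C1COC([C:4]2(C3OCCO3)[O:2][O:3]2)O1`: C4-O2 forms, and no bond breaks. As drawn, from left to right, this step is a closure of a carbonyl oxide to a dioxirane. On the left stands the carbonyl oxide, in which C4 carries a double bond to O3, and O3 is bonded in turn to the terminal oxygen O2. The drawing places a formal positive charge on O3 and a formal negative charge on O2, and C4 bears no charge. C4 holds two substituents besides O3, and each is a five-membered dioxolane ring made of two oxygen atoms, two methylene carbons and one further carbon. That further carbon carries one hydrogen, lies between the two ring oxygens and is joined to C4 by a single bond. On the right stands the dioxirane, a three-membered ring of C4, O2 and O3. C4-O3 drops to a single bond, and the new bond C4-O2 closes this ring. C4 in the product has four single bonds: to O2, to O3 and to one carbon of each dioxolane ring. O2 has one bonded neighbour on the left and two on the right. The product is drawn with no formal charges. Reaction energies are differences between the reactant and the product, each at its lowest located minimum; the two levels differ in how the energy is computed, not in the structures: the geometries are those of B3LYP-D3(BJ)/def2-SVP; electronic energies in the gas phase are used throughout. This step's reaction energy is -24.8 kcal/mol at B3LYP-D3(BJ)/def2-SVP and -22.1 kcal/mol at B3LYP-D3(BJ)/def2-TZVP, a shift of +2.7 kcal/mol. Within the class, over 32 counted steps, the shift has a median of +2.0 kcal/mol, eight of ten from +1.1 kcal/mol to +2.6 kcal/mol; among those counted, this step lies over that span. With a further step of this class in hand, add 2.0 kcal/mol to its reaction energy at B3LYP-D3(BJ)/def2-SVP to estimate the one at B3LYP-D3(BJ)/def2-TZVP, allowing 0.9 kcal/mol (how far that span reaches from its median); the margin tells how well the one level can stand in for the other in this class, not how accurate either is. For this step the rule yields -24.8 kcal/mol plus 2.0 kcal/mol, that is -22.8 kcal/mol, where B3LYP-D3(BJ)/def2-TZVP gives -22.1 kcal/mol, 0.7 kcal/mol away, inside the margin; if the 2.0 kcal/mol is left out, the gap comes to 2.7 kcal/mol; since the margin is the span's longer side, a step beyond the end nearer the median can still lie inside it.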